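Which bonds have to be made and broken in `CC(C)O[C:5](=[CH2:9])[CH2:1][S@@:7](C)=[O:2]>>CC(C)O[C:5]([CH2:9][O:2][S:7]C)=[CH2:1]`, and what barrier does this step have in two kinds of calculation? C9-O2 has to be made and C1-S7 has to be broken. As drawn, from left to right, this step is a [2,3]-sigmatropic rearrangement of an allylic sulfoxide or selenoxide (the Mislow-Evans type).

The reactant, `[CH2:9]=[C:5]([CH2:1][S@@:7](C)=[O:2])OC(C)C`, is an open chain with a branch at C5. C5 carries an isopropoxy group through its oxygen, a double bond to the methylene carbon C9, and a single bond to the methylene carbon C1. C1 is bonded in turn to S7, the sulfoxide sulfur. S7 bears a methyl group and a double bond to O2, and the drawing specifies its configuration. The three carbons C9, C5 and C1 make up the allyl unit, with S7 on C1 and the end at C9 free. Between O2 and C9 lie S7, C1 and C5.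

The new bond C9-O2 joins the oxygen to the free end of the allyl unit, and C1-S7 is lost at the other end. Three other bonds change their order in the same step: S7-O2 drops to a single bond, C9-C5 drops to a single bond, and C5-C1 rises to a double bond. The isopropoxy group stays on C5 and the methyl group stays on S7.

The product, `[CH2:1]=[C:5]([CH2:9][O:2][S:7]C)OC(C)C`, has an oxygen bridge from C9 to S7 and a methylene end at C1, and its sulfur carries no specified configuration. At the saddle point, the reacting atoms C1, C5, C9, O2 and S7 form a ring of five atoms.

Barriers from the reactant at its lowest located minimum, in electronic energy, in the gas phase, on geometries optimised at B3LYP-D3(BJ)/def2-SVP. 17.8 kcal/mol at B3LYP/def2-SVP, 17.4 kcal/mol at B3LYP-D3(BJ)/def2-SVP: this step's barrier moves by -0.4 kcal/mol between the two. Of its class 99 steps are computed alike: for them that move has a median of -0.8 kcal/mol, and eight of ten lie between -1.5 kcal/mol and +0.1 kcal/mol: this step lies inside that span. The barrier at B3LYP/def2-SVP with the class's median added came within 0.9 kcal/mol of the barrier at B3LYP-D3(BJ)/def2-SVP in eight of ten or more of these steps: allow for as much on a next step of the class. This step's own sum, 17.0 kcal/mol, misses its barrier at B3LYP-D3(BJ)/def2-SVP by 0.4 kcal/mol: within the allowance; with nothing added the two barriers lie 0.4 kcal/mol apart; this step is one of the 99 steps counted. On the same geometries the more reliable ωB97M-V/def2-TZVP gives this step a barrier of 33.0 kcal/mol.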